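What barrier does the step `C/[N+:1]([CH2-:8])=[CH:3]\C#N.C[C:9](C#N)=[CH2:6]>>C[N:1]1[CH2:8][CH2:6][C@@:9](C)(C#N)[C@@H:3]1C#N` carry, given that C3-C9 and C8-C6 have to be made and no bond has to be broken? As drawn, from left to right, this step is a 1,3-dipolar cycloaddition of an azomethine ylide to an alkene.

The ylide is `[CH2-:8]/[N+:1](C)=[CH:3]/C#N`. Its nitrogen, N1, carries the formal positive charge and a methyl group, and it is bonded to two further carbons. One is C8, a methylene end with the formal negative charge. The other is C3, joined to N1 by a double bond and bearing one hydrogen and a cyano group. As drawn, that cyano group stands on the same side of the double bond as the methyl group on N1. The alkene is `[CH2:6]=[C:9](C)C#N`. Its C9 bears a methyl group and a cyano group, and its C6 is a methylene end with two hydrogens. C8-C6 forms between the two methylene ends, and C3-C9 forms between the two carbons that bear cyano groups. C9-C6 and N1-C3 each drop to a single bond. The transition state of this step has the exo shape.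

The product `C[N:1]1[CH2:8][CH2:6][C@@:9](C)(C#N)[C@@H:3]1C#N` holds a new five-membered ring of N1, C8, C6, C9 and C3, and it carries no formal charges. N1 is now a neutral ring nitrogen with its methyl group. C3 bears a hydrogen and a cyano group, C9 bears a methyl group and a cyano group, and both are stereocentres with the configuration as drawn.

Gas phase, electronic energies, barriers from the complex of the two partners; the geometries come from B3LYP-D3(BJ)/def2-SVP. A complex of the two molecules lies 7.2 kcal/mol below them at M06-2X/def2-TZVP, and the saddle point 0.2 kcal/mol below them: counted from the separated molecules the barrier would be negative, so the barriers here count from the complex.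

-0.3 kcal/mol: by so much this step's barrier moves from M06-2X/def2-TZVP, 7.0 kcal/mol, to ωB97M-V/def2-TZVP, 6.7 kcal/mol. Over 308 steps of the class, computed alike, that change has a median of -0.3 kcal/mol; its middle eight tenths run from -0.6 kcal/mol to +0.2 kcal/mol: this step lies inside that span. A small median move, -0.3 kcal/mol: what counts on a next step of this class computed alike is the allowance, 0.5 kcal/mol around the barrier at M06-2X/def2-TZVP with the median added: it held in eight of ten or more of these steps. On this step itself 7.0 kcal/mol with the median added gives 6.7 kcal/mol, 0.0 kcal/mol from the 6.7 kcal/mol at ωB97M-V/def2-TZVP: within that allowance; with nothing added the two barriers lie 0.3 kcal/mol apart; this step is one of the 308 steps counted.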